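What happens to the barrier of this step between two kinds of calculation, and what do I allow for on a next step of its kind?

Let us begin with the drawing and with what sits on the atoms that react: `[CH2:8]=[NH+:3][CH2-:9].C[C:4]#[C:7]c1ccc(C#N)cc1>>C[C:4]1=[C:7](c2ccc(C#N)cc2)[CH2:9][NH:3][CH2:8]1`. As drawn, from left to right, this step is a 1,3-dipolar cycloaddition of an azomethine ylide to an alkyne. In the ylide, N3 carries one hydrogen and the formal positive charge, and it stands between two methylene carbons: C8, joined to it by a double bond, and C9, which carries the formal negative charge. In the alkyne, a triple bond joins C4 and C7. C4 bears a methyl group, and C7 bears a phenyl ring with a cyano group in the para position. Two bonds form: C8-C4 joins one methylene end of the ylide to the methyl-bearing alkyne carbon, and C9-C7 joins the other methylene end to the aryl-bearing carbon. C8-N3 drops to a single bond, and C4-C7, triple in the alkyne, is a double bond in the product. New in the product is an uncharged ring of five atoms, closed through N3, with the methyl group on C4 and the aryl group on C7.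

Electronic energies in the gas phase, barriers from the complex of the two partners; both levels on geometries from B3LYP-D3(BJ)/def2-SVP. At B3LYP-D3(BJ)/def2-SVP this step's barrier is 3.0 kcal/mol, at ωB97M-V/def2-TZVP 4.6 kcal/mol: a move by +1.6 kcal/mol. The median move among 37 steps of its class computed alike is +0.9 kcal/mol; between -0.1 kcal/mol and +1.5 kcal/mol fall eight of ten moves: this step lies over the upper end of that span. The allowance is larger than the size of the class's median move, +0.9 kcal/mol, and carries more weight; take what B3LYP-D3(BJ)/def2-SVP gives for the barrier of a next step computed alike, add the class's median, and the result estimates the ωB97M-V/def2-TZVP barrier within an allowance of 1.0 kcal/mol: for eight of ten or more of the counted steps the allowance was enough. This step's own barriers, 3.0 kcal/mol at B3LYP-D3(BJ)/def2-SVP and 4.6 kcal/mol at ωB97M-V/def2-TZVP, differ by 1.6 kcal/mol; the median puts the sum at 3.9 kcal/mol, a distance of 0.7 kcal/mol: within the allowance; the allowance is the greater distance from the median to an end of the span, so a step past the end nearer the median may still lie within it. This step is itself among the 37 steps counted.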